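Start with the bonds to be made and broken, read by their atom labels off the reaction: `Clc1ccc[n:1]c1.C[C:3]1(C(F)(F)F)[O:6][O:5]1>>Clc1ccc[n+:1]([O-:6])c1.C[C:3](C(F)(F)F)=[O:5]`. As drawn, from left to right, this step is an oxidation of a pyridine at nitrogen to its N-oxide by a dioxirane. What is new on the product side? N1-O6 forms, a bond between the pyridine nitrogen and an oxygen from the other molecule. What is gone? O6-O5 breaks and O6-C3 breaks, two bonds that both end at O6. You can now say what O6 does: it passes from the dioxirane to N1.

Now take the molecules one by one. On the left stands a pyridine, a six-membered ring of five carbons and one nitrogen, with a chlorine on a ring carbon. How far is that carbon from the nitrogen? One ring carbon lies between them. Its partner is a three-membered ring of one carbon and two oxygens. What sits on C3? A methyl group and a trifluoromethyl group, and its other two bonds go to O5 and O6. And what about N1 on the left? It has two ring carbons as neighbours and carries no formal charge.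

On the right, N1 has O6 as a third neighbour, with a formal plus charge on N1 and a formal minus charge on O6. The second product is a ketone: C3 bears the methyl and the trifluoromethyl group, O5 is its one oxygen, and O5-C3 rises to a double bond.

One set of geometries, optimised at B3LYP-D3(BJ)/def2-SVP, serves both levels; the comparison is of electronic energies in the gas phase; each reaction energy is taken between the separate, relaxed molecules of the two sides. From B3LYP-D3(BJ)/def2-SVP to ωB97M-V/def2-TZVP this step's reaction energy goes from -32.9 kcal/mol to -26.7 kcal/mol; that is a shift of +6.2 kcal/mol. Over 36 counted steps of this class, the median shift is +6.8 kcal/mol and eight of ten fall between +6.2 kcal/mol and +7.7 kcal/mol; this step is among those counted and lies at the lower end of that span. With a further step of this class in hand, add 6.8 kcal/mol to the value at B3LYP-D3(BJ)/def2-SVP, and the result estimates that step's reaction energy at ωB97M-V/def2-TZVP, usually to within 0.9 kcal/mol, as far as that span reaches from the median; what the margin covers is the shift's spread among the counted steps, not the error of either level. Applied to this step, the rule turns -32.9 kcal/mol into -26.1 kcal/mol (plus 6.8 kcal/mol); the calculation at ωB97M-V/def2-TZVP has -26.7 kcal/mol, a gap of 0.6 kcal/mol, inside the margin; the rule aside, 6.2 kcal/mol separates the value at B3LYP-D3(BJ)/def2-SVP from the value at ωB97M-V/def2-TZVP.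

How often such an estimate holds was counted on some computed cases of the class; for further cases it may hold less often.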